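`[CH:2]#[N+:1][NH-:7].CC(C)[C:3](C)=[CH2:4]`

Two bonds have to be made: C2-C4 forms, and N7-C3 forms. Nothing is marked as breaking. The partners are `[CH:2]#[N+:1][NH-:7]` and `CC(C)[C:3](C)=[CH2:4]`. In the three-atom partner C2 and N7 are the two ends, with N1 between them. In the alkene C4 is the methylene end, and C3 bears a methyl group and an isopropyl group. The drawn triple bond C2-N1 drops to a double bond, and the drawn double bond C4-C3 drops to a single bond. The product is `CC(C)[C@:3]1(C)[NH:7][N:1]=[CH:2][CH2:4]1`, a ring of five atoms as drawn. At the saddle point the reacting atoms form a ring of five atoms as well.

So much the drawing tells. What it leaves open is the height of the saddle point, and a height means something only once its convention is fixed. Here it is: what follows is electronic energy at B3LYP-D3(BJ)/def2-SVP in the gas phase wherever nothing else is named, with each barrier counted from the separated molecules. How high is the barrier at the level that produced the structures? The optimised structures give a barrier of 4.5 kcal/mol in electronic energy above the separated molecules at B3LYP-D3(BJ)/def2-SVP in the gas phase. And where does the product lie? The same structures lead to a reaction energy in electronic energy between the separate, relaxed molecules of the two sides at B3LYP-D3(BJ)/def2-SVP in the gas phase that comes to -63.7 kcal/mol.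

A sceptic now asks what the nearest level by name says of the same saddle point. A single point there yields a barrier of 11.3 kcal/mol in electronic energy above the separated molecules at B3LYP/def2-SVP//B3LYP-D3(BJ)/def2-SVP in the gas phase. As for the difference, at B3LYP-D3(BJ)/def2-SVP, in electronic energy, the D3(BJ) dispersion term lowers the barrier, counted from the separated molecules, by 6.7 kcal/mol. For the product side this level has a reaction energy in electronic energy between the separate, relaxed molecules of the two sides at B3LYP/def2-SVP//B3LYP-D3(BJ)/def2-SVP in the gas phase that comes to -57.0 kcal/mol.

What does the next level by name say of the same saddle point? The single points come to a barrier of 6.0 kcal/mol in electronic energy above the separated molecules at M06-2X/6-31G(d)//B3LYP-D3(BJ)/def2-SVP in the gas phase. In comparison, set against B3LYP-D3(BJ)/def2-SVP, M06-2X/6-31G(d)//B3LYP-D3(BJ)/def2-SVP raises the barrier, counted from the separated molecules, by 1.4 kcal/mol, both in electronic energy in the gas phase. Its answer for the two sides is a reaction energy in electronic energy between the separate, relaxed molecules of the two sides at M06-2X/6-31G(d)//B3LYP-D3(BJ)/def2-SVP in the gas phase that comes to -73.6 kcal/mol.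

One level remains to be asked. For the two sides it returns a reaction energy in electronic energy between the separate, relaxed molecules of the two sides at ωB97X-D/def2-SVP//B3LYP-D3(BJ)/def2-SVP in the gas phase that comes to -72.7 kcal/mol. For the saddle point it returns a barrier of 7.4 kcal/mol in electronic energy above the separated molecules at ωB97X-D/def2-SVP//B3LYP-D3(BJ)/def2-SVP in the gas phase. How does that stand against the starting value? Set against B3LYP-D3(BJ)/def2-SVP, ωB97X-D/def2-SVP//B3LYP-D3(BJ)/def2-SVP raises the barrier, counted from the separated molecules, by 2.8 kcal/mol, both in electronic energy in the gas phase. Outside that comparison, ωB97M-V/def2-TZVP, which benchmarks usually find more accurate, gives this step a reaction energy of -69.1 kcal/mol on the same geometries.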